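`C=CC=[C:3]=[NH+:2][O-:4]`

Three atoms carry the whole change: N2, C3 and O4. I start from `C=CC=[C:3]=[NH+:2][O-:4]`. There N2 is bonded to C3 on one side and to O4 on the other. N2 bears the positive formal charge, O4 the negative one. C3 and O4 have no bond between them as drawn. C3 also carries the vinyl-substituted carbon chain, which takes no part in the list of changing bonds.

Now the product, `C=C/C=[C:3]1\[O:4][NH:2]1`. C3-O4 forms. That puts N2, C3 and O4 into a small ring, and the formal charges are gone. N2-C3 drops to a single bond. The chain stays on C3 through its double bond.

At the saddle point the reacting atoms form a ring of three atoms. I commit to that: one step, one new bond.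

What is still open? How high is the barrier for this closure? How far does that number move when the level changes while the geometries stay as they are? Where does the product end lie against the reactant end?

I need a convention before any energy. Here the level is B3LYP-D3(BJ)/def2-SVP in the gas phase and the energies are given in electronic energy, unless something else is named; a barrier is counted from the minimum at the reactant end of the path.

Barriers come next, one level after another. As for the climb, on the geometries optimised at B3LYP-D3(BJ)/def2-SVP, the saddle point's and those of the minima on both sides, the barrier in electronic energy above the minimum at the reactant end of the path in the gas phase comes to 37.4 kcal/mol at B3LYP-D3(BJ)/def2-SVP, 37.3 kcal/mol at B3LYP/def2-SVP, 34.4 kcal/mol at M06-2X/def2-TZVP and 33.0 kcal/mol at ωB97M-V/def2-TZVP.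

Next I turn to the reaction energies. At the geometry's own level I find a reaction energy in electronic energy between the minima at the two ends of the path at B3LYP-D3(BJ)/def2-SVP in the gas phase that comes to -9.0 kcal/mol. With the dispersion term left out there is a reaction energy in electronic energy between the minima at the two ends of the path at B3LYP/def2-SVP//B3LYP-D3(BJ)/def2-SVP in the gas phase that comes to -9.2 kcal/mol. The next level yields a reaction energy in electronic energy between the minima at the two ends of the path at M06-2X/def2-TZVP//B3LYP-D3(BJ)/def2-SVP in the gas phase that comes to -15.7 kcal/mol. The fourth level has a reaction energy in electronic energy between the minima at the two ends of the path at ωB97M-V/def2-TZVP//B3LYP-D3(BJ)/def2-SVP in the gas phase that comes to -15.4 kcal/mol.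

Now the shifts, in the same order of levels. On the dispersion term, at B3LYP-D3(BJ)/def2-SVP, in electronic energy, the D3(BJ) dispersion term moves the barrier, counted from the minimum at the reactant end of the path, by 0.1 kcal/mol, which counts as about the same. Moving on, set against B3LYP-D3(BJ)/def2-SVP, M06-2X/def2-TZVP//B3LYP-D3(BJ)/def2-SVP lowers the barrier, counted from the minimum at the reactant end of the path, by 3.0 kcal/mol, both in electronic energy in the gas phase. And finally, set against B3LYP-D3(BJ)/def2-SVP, ωB97M-V/def2-TZVP//B3LYP-D3(BJ)/def2-SVP lowers the barrier, counted from the minimum at the reactant end of the path, by 4.3 kcal/mol, both in electronic energy in the gas phase.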